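Let us start with what sits where on the board. In `Fc1ccccc1/[CH:2]=[S+:4]/[O-:8]` we have C2 carrying a hydrogen and the fluorophenyl ring, double-bonded to S4, and S4 carrying O8, with a formal positive charge on sulfur and a formal negative charge on oxygen. In `FC(F)(F)[C:9]#[CH:5]` we see a triple bond between C9, which carries the trifluoromethyl group, and C5, which carries a hydrogen.

The chain C2, S4, O8 has two ends, C2 and O8, and the triple bond has two ends, C9 and C5, so there are two ways to pair them. One pairing is `Fc1ccccc1/[CH:2]=[S+:4]/[O-:8].FC(F)(F)[C:9]#[CH:5]>>Fc1ccccc1[C@@H:2]1[S:4][O:8][C:9](C(F)(F)F)=[CH:5]1`, the substituted carbon at oxygen path: C2-C5 forms and O8-C9 forms. The other pairing is `Fc1ccccc1/[CH:2]=[S+:4]/[O-:8].FC(F)(F)[C:9]#[CH:5]>>Fc1ccccc1[C@H:2]1[S:4][O:8][CH:5]=[C:9]1C(F)(F)F`, the substituted carbon at carbon path: C2-C9 forms and O8-C5 forms. Either way the reacting atoms form a ring of five atoms at the transition state.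

What would one expect from these structures alone? The forecaster reasoned that the fluorophenyl ring would polarise the high-lying occupied orbital toward C2. It reasoned that the trifluoromethyl group would polarise the low-lying empty orbital of the triple bond toward C5. The forecaster expected that pairing C2 with C5 would be the electronic preference. The forecaster argued that C2 with its ring should also stay away from the carbon carrying the trifluoromethyl group. The forecaster thought that these two arguments would reinforce each other. The forecaster expected that the substituted carbon at oxygen path would have the lower barrier by a definite gap.

What follows is electronic energy at ωB97M-V/def2-TZVP on geometries from B3LYP-D3(BJ)/def2-SVP in the gas phase wherever nothing else is named, with each barrier counted from the separated molecules. The blind forecast that the substituted carbon at oxygen path would have the lower barrier does not hold: the barrier in electronic energy above the separated molecules at ωB97M-V/def2-TZVP//B3LYP-D3(BJ)/def2-SVP in the gas phase on the substituted carbon at oxygen path, 17.8 kcal/mol, is higher than that on the substituted carbon at carbon path, 15.2 kcal/mol. The blind forecast of 2.5 kcal/mol for the gap by which the substituted carbon at oxygen path would lie below the other, both barriers taken in electronic energy above the separated molecules at ωB97M-V/def2-TZVP//B3LYP-D3(BJ)/def2-SVP in the gas phase, came out 5.1 kcal/mol too large.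

Now we go to the saddle points, path by path. By bond order is meant the Wiberg bond order in the IAO basis, at B3LYP-D3(BJ)/def2-SVP. On the substituted carbon at oxygen path the optimised structure has 2.25 Å for C2-C5 and 2.09 Å for O8-C9 at the transition state of the substituted carbon at oxygen path. Here C2-C5 stands at 31% of its change in bond order, and O8-C9 stands at 27% of its change in bond order.

Turning to the substituted carbon at carbon path, the calculation finds 2.34 Å for C2-C9 and 2.03 Å for O8-C5 at the transition state of the substituted carbon at carbon path. There C2-C9 stands at 26% of its change in bond order, and O8-C5 stands at 30% of its change in bond order. At the transition state of the substituted carbon at carbon path, O8-C5 and C2-C9 are about equally far along. The transition state is early in both paths.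

Where does that leave the two paths, side by side? The substituted carbon at carbon path is favoured over the substituted carbon at oxygen path, of the paths computed, and the barrier in electronic energy above the separated molecules at ωB97M-V/def2-TZVP//B3LYP-D3(BJ)/def2-SVP in the gas phase of the substituted carbon at carbon path lies 2.6 kcal/mol below that of the substituted carbon at oxygen path.

Past the saddle points lie the two rings, `Fc1ccccc1[C@H]1C=C(C(F)(F)F)OS1` and `Fc1ccccc1[C@H]1SOC=C1C(F)(F)F`. For these two, the reaction energy in electronic energy between the separate, relaxed molecules of the two sides at ωB97M-V/def2-TZVP//B3LYP-D3(BJ)/def2-SVP in the gas phase on the substituted carbon at carbon path, -58.5 kcal/mol, is lower than that on the substituted carbon at oxygen path, -55.5 kcal/mol. Finally, the barrier in electronic energy above the separated molecules at B3LYP-D3(BJ)/def2-SVP in the gas phase on the substituted carbon at carbon path, 4.9 kcal/mol, is lower than that on the substituted carbon at oxygen path, 8.8 kcal/mol.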